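I start where the forecaster started. It saw the drawn structures, the bonds that change, the level, the medium and what was asked. It saw no computed number. So I begin with the drawing too.

The step as drawn: `CC(C)(C)[C:4](=[O:7])[CH2:3][B:1]1OCCCO1>>CC(C)(C)[C:4]([O:7][B:1]1OCCCO1)=[CH2:3]`.

As drawn, from left to right, this step is a 1,3-shift of boron from carbon to oxygen in an alpha-boryl ketone.

I read the left side. B1 is bonded to C3, a methylene carbon. C3 is bonded to C4, and C4 carries a tert-butyl group and a double bond to O7. The ring on boron has six members: the boron, two oxygens and three carbons. That ring is the same on both sides.

Now the right side. B1 is bonded to O7, and C3 is a methylene end, double bonded to C4. So B1-O7 forms and B1-C3 breaks. C3-C4 rises to a double bond. C4-O7 drops to a single bond.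

Three questions stay open for anyone who has only the drawing. How high is the barrier? How long are the two bonds at the transition state? Where on the path does the transition state stand?

The forecaster pictured boron sliding from the carbon end to the oxygen end. It reasoned that boron would take density from the oxygen lone pair into its empty p orbital. It assumed that the bond to carbon would give its electrons to the new carbon-carbon pi bond. The forecaster thought that the two ring oxygens would donate into that same orbital. It reasoned that this would blunt the Lewis acidity of boron. A boron less hungry for oxygen would need a more distorted transition state, one higher in energy. The forecaster guessed a figure for the barrier from that.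

It expected the stronger bond to oxygen to give the step a clear driving force. The forecaster reasoned that the bond to carbon would have to break substantially for oxygen to bind. It concluded that the transition state should be central. It expected the bond to carbon to be clearly stretched at that point, and it expected the bond to oxygen to be still longer than a formed one. The forecaster guessed a length for each.

I leave the drawing now. Energy comes first.

What follows is free energy (low modes after Grimme, 1 atm) at ωB97M-V/def2-TZVP on geometries from B3LYP-D3(BJ)/def2-SVP in the gas phase, with each barrier counted from the reactant at its lowest located minimum, wherever nothing else is named.

The calculation gives a barrier that comes to 24.9 kcal/mol above the reactant at its lowest located minimum, in free energy (low modes after Grimme, 1 atm) at ωB97M-V/def2-TZVP//B3LYP-D3(BJ)/def2-SVP in the gas phase.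

The blind forecast of 24.0 kcal/mol for the barrier in free energy (low modes after Grimme, 1 atm) above the reactant at its lowest located minimum at ωB97M-V/def2-TZVP//B3LYP-D3(BJ)/def2-SVP in the gas phase came out 0.9 kcal/mol too low, which counts as a hit.

For the whole step I take a reaction energy of -9.2 kcal/mol between the reactant and the product, each at its lowest located minimum, in free energy (low modes after Grimme, 1 atm) at ωB97M-V/def2-TZVP//B3LYP-D3(BJ)/def2-SVP in the gas phase.

One more fact about the path, and then I go to the top of the climb.

The path runs in one stage.

Geometry now, one bond at a time. Take the bond to carbon. The path opens with B1-C3 measuring 1.58 Å at the reactant end of the path. The optimised saddle point has B1-C3 measuring 1.87 Å at the transition state.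

The forecast of 2.05 Å for B1-C3 came out 0.18 Å too long.

Now the bond to oxygen. The end point of this bond is B1-O7 measuring 1.37 Å at the product end of the path. The saddle point has B1-O7 measuring 1.57 Å at the transition state.

The forecast of 1.78 Å for B1-O7 came out 0.21 Å too long.

Lengths are done. I move to the electrons.

The bond orders are of Wiberg's kind, in the IAO basis and the charges are IAO charges, at B3LYP-D3(BJ)/def2-SVP.

I hold each atom beside itself. The path opens with 0.50 e on B1 at the reactant end of the path, -0.45 e on C3 and -0.42 e on O7. At the saddle point I find 0.55 e on B1 at the transition state, -0.46 e on C3 and -0.40 e on O7.

Then the bonds. The two that form and break show B1-O7 with a bond order of 0.66 and B1-C3 with a bond order of 0.51. The remaining pair shows C3-C4 with a bond order of 1.34 and C4-O7 with a bond order of 1.31.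

How far has each bond come?

B1-O7 has made 60% of its change in bond order.

B1-C3 has made 45% of its change in bond order.

On average the two forming and breaking bonds stand at 53% of their change in bond order.

As for the position of the saddle point on the path, the blind forecast that the transition state would be central holds: this is a central transition state.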